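A: Take the step `C=[C:2]([N:6]=[C:5]=O)[NH:8]C>>C=[C:2]=[N:6][C:5](=O)[NH:8]C`. The forecaster saw the two drawn structures, the list of bonds that change, the method and the medium. It saw no energy, no length and no bond order from the calculation.

B: Then let us read what is drawn. What happens to N8?

A: In `C=[C:2]([N:6]=[C:5]=O)[NH:8]C` the methylamino nitrogen N8 sits on C2, the carbon that also carries the terminal methylene group and N6. In `C=[C:2]=[N:6][C:5](=O)[NH:8]C` it sits on C5, next to the carbonyl oxygen. N8-C5 forms and N8-C2 breaks. The reacting atoms C2, N6, C5 and N8 form a ring of four atoms at the transition state.

B: How did the forecaster get from there to a barrier?

A: The forecaster reasoned that the nitrogen attacks a polarized isocyanate carbon, and it thought that this part should be easy. It expected the cost to come from the four-membered arrangement and from the enamine bond to C2, which was thought to be strong and to have to go in the same motion. The forecaster argued that the push of the nitrogen and the pull of the isocyanate carbon should bring the barrier below that of an unassisted shift.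

B: And the geometry?

A: The forecaster pictured a fairly symmetric ring, with both nitrogen-carbon distances expected to be stretched to a like degree. It reasoned that bond making at C5 would run slightly ahead of bond breaking at C2, so the forming bond should be the shorter of the two. The saddle point was expected to be central on the path.

B: Now the calculation. Where does the optimised saddle point put the forming bond?

A: The optimised structure has N8-C5 at 1.51 Å at the transition state. On that distance, the forecast of 1.80 Å for N8-C5 came out 0.29 Å too long.

B: What about the bond that is given up?

A: The same structure shows N8-C2 at 1.98 Å. The forecast of 1.95 Å for N8-C2 came out 0.03 Å too short, which counts as a hit.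

B: How is the motion over the saddle point shared between them?

A: The saddle point has a single imaginary frequency of 417i cm-1, and in it N8-C2 makes up 95% of the stretching of the two forming and breaking bonds in the imaginary mode.

B: Before any bond order, what do we mean by the term?

A: Here by bond order is meant the Wiberg bond order in the IAO basis, by charge the IAO charge, at B3LYP-D3(BJ)/def2-SVP. With that, N8-C5 has made 71% of its change in bond order at the transition state, and N8-C2 has made 64% of its change in bond order.

B: The average?

A: In the calculation, the two forming and breaking bonds have made 67% of their change in bond order on average. As for the place on the path, the blind forecast that the transition state would be central does not hold: the saddle point is late.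

B: Does anything lie between the two ends?

A: Along the computed path, the path has a single stage.

B: Then the energy. State the convention.

A: For the energies, what follows is electronic energy at ωB97M-V/def2-TZVP on geometries from B3LYP-D3(BJ)/def2-SVP in the gas phase wherever nothing else is named, with each barrier counted from the minimum at the reactant end of the path. The two ends are separated by a reaction energy in electronic energy between the minima at the two ends of the path at ωB97M-V/def2-TZVP//B3LYP-D3(BJ)/def2-SVP in the gas phase that comes to 4.8 kcal/mol.

B: How high is the climb?

A: The calculation finds a barrier of 42.5 kcal/mol in electronic energy above the minimum at the reactant end of the path at ωB97M-V/def2-TZVP//B3LYP-D3(BJ)/def2-SVP in the gas phase. The blind forecast of 33.0 kcal/mol for the barrier in electronic energy above the minimum at the reactant end of the path at ωB97M-V/def2-TZVP//B3LYP-D3(BJ)/def2-SVP in the gas phase came out 9.5 kcal/mol too low.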